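Step to work through: `O=C(N[C@@H](CC(N)=O)C(=O)OC/[CH:2]=[CH:1]/C(OCC)=O)OC(C)(C)C.[cH:3]1[cH:6]o[cH:5][cH:4]1>>O(C(C)(C)C)C(=O)N[C@@H](CC(=O)N)C(OC[C@@H:2]1[C@H:5]2[CH:4]=[CH:3][C@@H:6]([C@H:1]1C(=O)OCC)O2)=O`. On seeing these structures the forecaster thought that the furan would be a poor diene. It reasoned that the reaction would sacrifice the stabilisation of the furan ring, and it expected that to weigh on the barrier. The forecaster reasoned that a single ester group would activate the alkene only weakly. It thought that the acyloxymethyl group on C2 would help a little. The forecaster assumed that the weak contacts between the two partners would be lost at the saddle point, and it expected that loss to raise the barrier.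

As drawn, the step is a Diels-Alder reaction. Reading the labels: C1 carries the ethyl ester group, and C2 carries a methylene group whose oxygen belongs to the second ester, the one with the amide and the carbamate further out. C5 and C6 are the furan carbons bonded to oxygen, and C3 and C4 are the other two. C2-C5 forms and C1-C6 forms. C1-C2 turns into a single bond, C5-C4 and C3-C6 drop to single bonds, and C4-C3 rises to a double bond. In the product the furan oxygen bridges C5 and C6.

Which of the two new bonds should be shorter at the transition state? The forecaster reasoned that the ester would polarise the alkene. It expected C2 to be the more electrophilic end because that carbon would sit beta to the carbonyl. The forecaster pictured C5 attacking C2 ahead of the other bond, with negative charge spreading into the ester group from the C1 end. It expected C2-C5 to be the shorter forming bond and C1-C6 the longer one. The substituent on C2 should hinder that carbon, and it should temper the difference between the two.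

Now the calculation. The neural network potential OrbMol v2 produced both energies and geometries. The potential approximates ωB97M-V with def2-TZVPD. A small network trained on related steps at the potential's target DFT level corrected geometries and energies alike. Barriers are counted from the partners' complex, as gas-phase electronic energy. The climb comes out as a 25.1 kcal/mol barrier. The blind guess of 24.0 kcal/mol for the barrier ended up 1.1 kcal/mol too low. For the whole step the calculation finds a -9.0 kcal/mol reaction energy from start to end of the path. The start is one located arrangement of the partners, in one conformer, which need not be the lowest.

How far have the bonds changed at the saddle point? GFN2-xTB gave the Wiberg bond orders and the charges. The two forming bonds appear as C2-C5 with a bond order of 0.44 at the saddle point and C1-C6 with a bond order of 0.30. The alkene bond stands as C1-C2 with a bond order of 1.42. Around the furan ring come C5-C4 with a bond order of 1.29, C4-C3 with a bond order of 1.55 and C3-C6 with a bond order of 1.33.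

For scale, take C2-C5 measuring 1.56 Å at the end of the path and C1-C6 measuring 1.56 Å at the product end of the path. Now the two distances at the transition state, one bond at a time. One of the pair is C2-C5 measuring 2.02 Å in the transition state. The forecast of 2.08 Å for C2-C5 turned out 0.06 Å too long. The other is C1-C6 measuring 2.21 Å at the saddle point. The forecast of 2.38 Å for C1-C6 was 0.17 Å too long.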